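`Fc1ccc([N:6]=[N+:5]=[N-:7])cc1.N#CC[CH:4]=[CH2:8]>>N#CC[C@H:4]1[N:6](c2ccc(F)cc2)[N:5]=[N:7][CH2:8]1`

`C=C[N:6]=[N+:5]=[N-:7].N#CC[CH:4]=[CH2:8]>>C=C[N:6]1[N:5]=[N:7][CH2:8][C@@H:4]1CC#N`

One class holds both reactions shown: taken from left to right as drawn, either one is a 1,3-dipolar cycloaddition of an azide to an alkene.

The 4-fluorophenyl member and the vinyl member share one alkene on the left-hand side, with a double bond between C4 and C8; C4 carries a cyanomethyl substituent and C8 is a methylene end. Each left-hand side also holds an azide, a chain of three nitrogens running N6, N5, N7, with a positive formal charge on N5 and a negative one on N7. The right-hand side of each reaction is one molecule with a ring of five atoms: C4, N6, N5, N7, C8. Two bonds are new there, N6-C4 and N7-C8, each joining an end nitrogen of the azide to a carbon of the alkene. No bond between labelled atoms is gone. C4-C8 drops to a single bond, and N6-N5 drops to a single bond. The formal charges on N5 and N7 are absent from the right-hand side. The one group changed from member to member is the substituent on N6: a 4-fluorophenyl group in the 4-fluorophenyl member, a vinyl group in the vinyl member. On the left-hand side this group sits directly on N6, an atom whose bonds change, at one end of the azide chain. On the right-hand side it sits on the same atom, now a ring atom bonded to C4 and N5.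

The four reaction energies are electronic energies, computed for the gas phase; the structures of reactants and products were optimised once, at B3LYP-D3(BJ)/def2-SVP, and both levels use them; which member has the lower, that is the more negative, reaction energy is said only for differences above 1.0 kcal/mol; both reaction energies are defined alike: the difference between the separate, relaxed molecules of the two sides, with the left-hand side subtracted.

At M06-2X/def2-TZVP the 4-fluorophenyl member shows a reaction energy of -27.4 kcal/mol, the vinyl member one of -30.2 kcal/mol: the vinyl member is lower in reaction energy by 2.8 kcal/mol.

At ωB97M-V/def2-TZVP, -30.4 kcal/mol is computed as the reaction energy of the 4-fluorophenyl member, -32.8 kcal/mol as that of the vinyl member; the vinyl member's reaction energy is the lower of the two, by 2.4 kcal/mol.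

Subtracting the 4-fluorophenyl member's reaction energy from the vinyl member's gives the energy of a formal exchange: the vinyl member's reaction forwards, the 4-fluorophenyl member's backwards.

Putting ωB97M-V/def2-TZVP in place of M06-2X/def2-TZVP shifts the 4-fluorophenyl member's reaction energy by -3.0 kcal/mol and the vinyl member's by -2.6 kcal/mol; the difference was -2.8 kcal/mol and becomes -2.4 kcal/mol: a change of 0.4 kcal/mol.

In this class, where 837 pairs of 758 reactions are counted, by size, reaction energies shift by 3.3 kcal/mol in the median and differences change by 0.2 kcal/mol; eight in ten differences change by no more than 0.4 kcal/mol; 538 pairs can be ranked at M06-2X/def2-TZVP, and at ωB97M-V/def2-TZVP the ranking is unchanged in 514, reversed in none and lost, as too close, in 24; this pair is one of the pairs counted for the class.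

For a pair of the class that was not counted, take the difference as it stands at M06-2X/def2-TZVP and use that value at ωB97M-V/def2-TZVP: eight pairs out of ten stay within 0.4 kcal/mol; the ranking is kept in 514 of 538 ranked pairs; single reaction energies are shifted at least twice as much, 3.3 kcal/mol against 0.2 kcal/mol in the median; whether either level is right in itself, these counts do not say.

The rule, applied to this pair, misses by 0.4 kcal/mol, within the 0.4 kcal/mol allowed; at M06-2X/def2-TZVP as at ωB97M-V/def2-TZVP, the lower reaction energy belongs to the vinyl member.

How often such an estimate holds was counted on some computed cases of the class; for further cases it may hold less often.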